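At what point between open chain and closed ring does this step pass its transition state? The step as drawn is `C[C:3]#[N+:7][N-:5][C:6](c1cccnc1)=[O:8]>>C[c:3]1[n:7][n:5][c:6](-c2cccnc2)[o:8]1`. As drawn, from left to right, this step is a ring closure of an N-acyl nitrile imine to a 1,3,4-oxadiazole.

On the left stands an open chain of five heavy atoms. C3 carries a methyl group and is triply bonded to N7, which bears a formal positive charge. N7 is joined to N5, which bears a formal negative charge. N5 is bonded to the acyl carbon C6, and C6 carries a pyridine ring and the doubly bonded O8. The two ends of this chain are C3 and O8, so joining them closes a five-membered ring. In that ring O8 stands between C3 and C6, while N5 and N7 stay neighbours. The methyl group and the pyridine ring remain outside it, as substituents on C3 and C6. One bond is drawn as new, C3-O8, and none is drawn as broken. No atom enters or leaves. The whole change happens within one molecule, and the drawing leaves several questions open. What happens to the charge on the two atoms that meet? How much of the new bond exists at the saddle point? How do the other bonds of the chain respond?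

The charges are IAO charges and the bond orders are of Wiberg's kind, in the IAO basis, at B3LYP-D3(BJ)/def2-SVP. For the carbon end, the calculation has C3 with a charge of 0.11 e at the reactant end of the path and C3 with a charge of 0.19 e at the transition state. For the oxygen end, it has O8 with a charge of -0.49 e at the reactant end of the path and O8 with a charge of -0.47 e at the transition state.

Now the new bond itself. The optimised structures have C3-O8 measuring 2.31 Å and C3-O8 measuring 1.36 Å at the product end of the path. The bond order of the new link comes next, with C3-O8 with a bond order of 0.21 at the transition state. C3-O8 has made 16% of its change in bond order. Elsewhere in the chain, the same structure has C3-N7 with a bond order of 2.27, C6-O8 with a bond order of 1.59 and N5-C6 with a bond order of 1.22. Do these changes divide into separate phases? Along the path the bonds change in one stage. The opening question now has its answer: this is an early transition state.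

How high is the climb to this point, and where does the step end? Unless something else is named, an energy here is an electronic energy at ωB97M-V/def2-TZVP on geometries from B3LYP-D3(BJ)/def2-SVP in the gas phase, and a barrier is counted from the minimum at the reactant end of the path. The calculation gives a barrier of 4.9 kcal/mol in electronic energy above the minimum at the reactant end of the path at ωB97M-V/def2-TZVP//B3LYP-D3(BJ)/def2-SVP in the gas phase. The closed ring completes the step with a reaction energy of -39.6 kcal/mol in electronic energy between the minima at the two ends of the path at ωB97M-V/def2-TZVP//B3LYP-D3(BJ)/def2-SVP in the gas phase.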